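The bonds to be made and broken are named by the labels of the reaction as drawn: `COc1cccc([S@@:1](=[O:7])[S:2][CH3:6])c1>>COc1cccc([S:1][OH:7])c1.[S:2]=[CH2:6]`. As drawn, from left to right, this step is a syn elimination of a thiosulfinate over five centres, giving a thiocarbonyl compound and a sulfenic acid. H6-O7 forms, while H6-C6 and S2-S1 break. The left side holds one molecule, the thiosulfinate, in which the atoms of the change lie along a single chain: O7, S1, S2, C6, H6. The new H6-O7 bond joins the two ends of that chain. S1 carries a benzene ring with a methoxy group meta to it, and the drawing marks a configuration at S1. O7 is a terminal atom, drawn with a double bond to S1. C6 is the carbon of a methyl group on S2, and H6 is one of its three hydrogens. The right side holds two molecules. One is the sulfenic acid, which keeps the ring on S1; here the sulfur-oxygen bond is drawn single, O7 carries the former H6 as a hydroxyl group, and the drawing marks no configuration at S1. The other is thioformaldehyde, the thiocarbonyl compound, built from S2, C6 and the two remaining methyl hydrogens. In it C6-S2 rises to a double bond. No formal charge is drawn on either side.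
The two reaction energies told here are taken between the separate, relaxed molecules of the two sides, as the product side's energy less the reactant side's; a single level serves throughout, B3LYP-D3(BJ)/def2-SVP in the gas phase, for geometries and harmonic frequencies too; the class is one in which one molecule becomes two; 298.15 K, every species an ideal gas at 1 atm. A correction of -13.6 kcal/mol leads from this step's reaction energy of 21.4 kcal/mol in electronic energy to 7.8 kcal/mol in free energy. By itself the entropy term is -11.5 kcal/mol: each of the two products has translation and rotation of its own, where the one reactant had a single share; beside the entropy term stands -2.1 kcal/mol of zero-point energy and thermal enthalpy. Leaving the class aside and counting all 8,144 computed steps in which one molecule becomes two, none larger than 24 non-hydrogen atoms, the median of the corrections is -15.1 kcal/mol and four in five fall between -17.1 kcal/mol and -13.3 kcal/mol; for a similar step of a class not counted here: take 15.1 kcal/mol off its electronic reaction energy; margin 2.0 kcal/mol. That margin comes from the steps counted, most of which lose a small molecule, and does not hold for every class: many steps that split a molecule take off about 18 kcal/mol. In this class by itself 83 steps are counted: a median correction of -14.2 kcal/mol, with four in five from -15.4 kcal/mol to -13.5 kcal/mol; this step lies inside that range. To estimate the reaction energy in free energy of a further step of this class, take 14.2 kcal/mol off its electronic reaction energy and allow 1.2 kcal/mol, that range's farthest reach from its median; a margin here is on the correction alone, not on the reaction energy's own accuracy. Here the rule by the count of molecules yields 6.3 kcal/mol and the calculation 7.8 kcal/mol: a gap of 1.5 kcal/mol, inside that rule's margin of 2.0 kcal/mol. The class's rule on this step: 21.4 kcal/mol less 14.2 kcal/mol gives 7.2 kcal/mol, 0.6 kcal/mol from the computed 7.8 kcal/mol, inside the class's margin of 1.2 kcal/mol; here the class's rule comes nearer.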